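What can be read off the drawing before any energy is asked for? The reactant `[H]/N=C1/[C@@H]2C[CH2:4][C@@H:7]2[O:8]1` holds two four-membered rings that share one edge. One ring contains O8 and the carbon that bears the imine nitrogen; the other is all carbon and contains the methylene C4. The shared edge ends at C7, which carries H7 and is bonded to both O8 and C4. The product `[H]/N=C1/[C@H](C[CH3:4])[C-:7]=[O+:8]1` keeps the ring with oxygen. Its carbon ring is gone, and an ethyl chain hangs where that ring was. C7 is drawn with a negative formal charge, O8 with a positive one.

Which bonds have to change to get there? C7-C4 breaks, and that opens the carbon ring. C7-H7 breaks and C4-H7 forms, so the hydrogen passes from C7 to its former neighbour C4 and turns the methylene end into a methyl group. O8-C7 rises to a double bond. At the saddle point C4, H7 and C7 make up a three-membered ring of reacting atoms, and O8-C7 lies outside it.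

How high is the barrier of such a step, and what does a stated height refer to? A convention has to be fixed beforehand: unless something else is named, an energy here is an electronic energy at B3LYP-D3(BJ)/def2-SVP in the gas phase, and a barrier is counted from the minimum at the reactant end of the path. The saddle point and the minima on both sides of it were optimised at that level, and every other level named below is a single point on those structures.

What does the geometry's own level give, and what do the others? In the calculation, on the geometries optimised at B3LYP-D3(BJ)/def2-SVP, the saddle point's and those of the minima on both sides, the barrier in electronic energy above the minimum at the reactant end of the path in the gas phase comes to 71.8 kcal/mol at B3LYP-D3(BJ)/def2-SVP, 72.1 kcal/mol at B3LYP/def2-SVP and 75.4 kcal/mol at ωB97M-V/def2-TZVP.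

How does each of the two other levels stand against the starting one? Taking the same functional without its correction term, set against B3LYP-D3(BJ)/def2-SVP, B3LYP/def2-SVP//B3LYP-D3(BJ)/def2-SVP moves the barrier, counted from the minimum at the reactant end of the path, by 0.3 kcal/mol, which counts as about the same, both in electronic energy in the gas phase. For the remaining level, set against B3LYP-D3(BJ)/def2-SVP, ωB97M-V/def2-TZVP//B3LYP-D3(BJ)/def2-SVP raises the barrier, counted from the minimum at the reactant end of the path, by 3.5 kcal/mol, both in electronic energy in the gas phase.

And where does the product end lie relative to the reactant end? The geometry's own level yields a reaction energy in electronic energy between the minima at the two ends of the path at B3LYP-D3(BJ)/def2-SVP in the gas phase that comes to 43.0 kcal/mol. The single points then bring a reaction energy in electronic energy between the minima at the two ends of the path at B3LYP/def2-SVP//B3LYP-D3(BJ)/def2-SVP in the gas phase that comes to 42.9 kcal/mol and a reaction energy in electronic energy between the minima at the two ends of the path at ωB97M-V/def2-TZVP//B3LYP-D3(BJ)/def2-SVP in the gas phase that comes to 41.3 kcal/mol.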